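Begin at the reactant end of the path, where every bond still stands as drawn on the left of this scheme: `[CH:5]#[N+:1][NH-:4].CC[CH:7]=[C:8](C)C>>CC[C@@H:7]1[CH:5]=[N:1][NH:4][C:8]1(C)C`. As drawn, from left to right, this step is a 1,3-dipolar cycloaddition of a nitrile imine to an alkene.

Take the small molecule atom by atom, as you would at the board. C5 carries one hydrogen and is joined to N1 by a triple bond. N1 bears a positive formal charge and is joined to N4, which bears a negative formal charge and one hydrogen. Now take the alkene. C7 carries one hydrogen and an ethyl group, C8 carries two methyl groups, and a double bond joins the two.

Then read the right side of the scheme. You find a ring of five atoms; going round it, you meet C7, C5, N1, N4 and C8. N1 stands in a double bond to C5 and a single bond to N4. Both C5 and N4 keep their hydrogens, and neither formal charge remains.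

Compare the two sides and you can name the bonds to watch. Two new bonds form, C5-C7 and N4-C8. C7-C8 drops to a single bond. C5-N1 is drawn as a triple bond on the left and as a double bond on the right. Notice that C5 and N4 are the two ends of the chain of three atoms, while C7 and C8 are the two carbons of the alkene's double bond.

Two conventions now. Unless something else is named, barriers are counted from the complex of the two partners and given in electronic energy, in the gas phase, at B3LYP-D3(BJ)/def2-SVP. The charges are IAO charges and the bond orders are of Wiberg's kind, in the IAO basis.

How high is the climb? The calculation finds a barrier of 11.4 kcal/mol in electronic energy above the complex of the two partners at B3LYP-D3(BJ)/def2-SVP in the gas phase. Beside it stands a barrier of 13.8 kcal/mol in electronic energy above the complex of the two partners at ωB97M-V/def2-TZVP//B3LYP-D3(BJ)/def2-SVP in the gas phase.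

Where does the transition state lie? 28% of the stretch of the path in which the bonds change lies before the transition state. And how far have the two forming bonds come there? At the transition state the two forming bonds stand, on average, at 23% of their change in bond order; under 40% counts as early and over 60% as late, so it is early; the per cent of the stretch measures something else, the place on the way. Along the path the bonds change in one stage.

Go on along the path and watch the distance between C5 and C7, then the one between N4 and C8. On your way, the point at 49% of the stretch of the path in which the bonds change has an electronic energy at B3LYP-D3(BJ)/def2-SVP in the gas phase of 4.6 kcal/mol above the complex of the two partners, with 1.93 Å for C5-C7 (bond order 0.63), 2.36 Å for N4-C8 (0.40). Stay with the same atoms, C5, C7, N4 and C8. The point at 98% of that stretch has an energy of -43.2 kcal/mol, with 1.54 Å for C5-C7 (bond order 0.98), 1.72 Å for N4-C8 (0.86).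

The path goes on beyond the point at 98% of that stretch: the energy there is still 14.0 kcal/mol above the minimum at the product end of the path. The step as a whole comes with a -57.2 kcal/mol reaction energy in electronic energy between the minima at the two ends of the path at B3LYP-D3(BJ)/def2-SVP in the gas phase.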